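Where on the path of the step `CC(=O)[C@@H]1[C@H](C(F)(F)F)[C@H:5]2[CH:9]=[CH:2][C@@H:8]1[C:7](=O)[O:6]2>>O=[C:7]=[O:6].CC(=O)[C@@H]1[C@H](C(F)(F)F)[CH:5]=[CH:9][CH:2]=[CH:8]1` does the saddle point lie, and where does that place the step among those of its class?

C5 and C8 are the two bridgehead carbons of the reactant `CC(=O)[C@@H]1[C@H](C(F)(F)F)[C@H:5]2[CH:9]=[CH:2][C@@H:8]1[C:7](=O)[O:6]2`, and three bridges of two atoms each join them. One bridge is C9 and C2, the two ends of the ring double bond. The second is O6 and C7, the ring ester group, with O6 on C5 and C7 on C8. The third is a pair of saturated ring carbons bonded to each other. The ring carbon bonded to C5 carries the trifluoromethyl group, and the ring carbon bonded to C8 carries the acetyl group. Each of these two groups therefore stands next to a bridgehead and one atom away from a bond that breaks. C5, C8, C9 and C2 each bear one hydrogen and no other substituent. C7 bears its carbonyl oxygen besides O6 and C8.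

The step drawn here, read from left to right, is a retro-Diels-Alder loss of carbon dioxide from the bicyclic adduct of a 2-pyrone and an alkene.

Two bonds break as drawn: C8-C7 and C5-O6. Both belong to the ester bridge, and cutting them frees C7 and O6 from the ring system. These two atoms leave with the carbonyl oxygen as carbon dioxide `O=[C:7]=[O:6]`. O6-C7 rises to a double bond in that molecule. The six carbons C5, C9, C2, C8 and the two substituted carbons already form a ring in the reactant, and that ring stays as the other product, `CC(=O)[C@@H]1[C@H](C(F)(F)F)[CH:5]=[CH:9][CH:2]=[CH:8]1`. Inside it, C9-C5 rises to a double bond, C8-C2 rises to a double bond, and C2-C9 drops to a single bond. The two new double bonds are joined through C2-C9, which gives a diene running from C5 through C9 and C2 to C8. Each of these four carbons keeps its one hydrogen. The acetyl and trifluoromethyl groups stay on their two ring carbons, which are the saturated pair of the product ring, and the bonds to these groups are unchanged as drawn.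

Energies are electronic, at B3LYP-D3(BJ)/def2-SVP in the gas phase, counted from the minimum at the reactant end of the path; how far a bond has come means the share made of its change in Wiberg bond order between the path's two ends. The barrier comes to 35.0 kcal/mol, the reaction energy to -14.1 kcal/mol. At the saddle point C8-C7 measures 1.83 Å (bond order 0.55) and C5-O6 measures 2.14 Å (bond order 0.29). The 246 steps of its class, computed alike, have a median of 54% for how far the two breaking bonds have come at the saddle point, and eight of ten lie between 53% and 55%; here it is 55% on the mean: this step lies at the upper edge of that span, within a point of its end. These steps split at their median reaction energy, -9.5 kcal/mol: the more downhill half has its saddle points at a median of 54%, the other half at 54%: within a point of each other: in this class the two halves do not part; this step is of the more downhill half. Three classes, computed alike and ordered by their median reaction energies, each with that median and, behind it, the median of how far the bonds have come at its saddle points: 179 steps of the kind an epoxidation of an alkene by a peracid (the Prilezhaev reaction): -53.6 kcal/mol, 27%; this step's own class, 246 steps: -9.5 kcal/mol, 54%; 422 steps of the kind a Diels-Alder reaction of an azine with an alkene: -5.7 kcal/mol, 42%. Of every 100 steps of this step's class 0 have the bond in C8-C7's place further along at the saddle point, 100 the one in C5-O6's place, and in 0 the two are level or no call can be made; in this step C5-O6 is the further along. On a next step of this step's class allow for one point to either side of the class's median: eight of ten or more of its steps lie within that. B3LYP-D3(BJ)/def2-SVP puts this step's barrier too low: on the same geometries ωB97M-V/def2-TZVP gives 42.3 kcal/mol. At ωB97M-V/def2-TZVP the median reaction energy for this step's class would be about -6 kcal/mol in place of -9.5 kcal/mol. At ωB97M-V/def2-TZVP the median reaction energy for the Diels-Alder reaction of an azine with an alkene would be about -12 kcal/mol in place of -5.7 kcal/mol.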